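Which bonds have to be made and broken to get from the left side to the right side of `C1CC1[N+:8](=[CH2:9])[O-:5].C/[CH:7]=[CH:2]/C=O>>C[C@@H:7]1[O:5][N:8](C2CC2)[CH2:9][C@H:2]1C=O`, and how high is its barrier?

Two bonds have to form, C9-C2 and O5-C7, and the double bonds C9-N8 and C2-C7 each drop to a single bond. As drawn, from left to right, this step is a 1,3-dipolar cycloaddition of a nitrone to an alkene.

Take the two molecules in turn. The nitrone `[CH2:9]=[N+:8]([O-:5])C1CC1` brings three atoms to the step: the methylene carbon C9, the nitrogen N8 and the oxygen O5. C9 carries two hydrogens and is double-bonded to N8. N8 carries the formal positive charge and a cyclopropyl group, a ring of three carbons that is drawn intact on both sides of the reaction. O5 is bonded to N8 alone and carries the formal negative charge. The alkene `C/[CH:7]=[CH:2]/C=O` has its double bond between C7 and C2, drawn trans. C7 carries one hydrogen and a methyl group. C2 carries one hydrogen and the formyl group, and that group is drawn unchanged in the product.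

Now pair the ends. C9, the methylene end of the nitrone, joins C2, the carbon with the formyl group. O5 joins C7, the carbon with the methyl group. In the product `C[C@@H:7]1[O:5][N:8](C2CC2)[CH2:9][C@H:2]1C=O` the new bonds C9-C2 and O5-C7 close a ring of five atoms, with N8 and O5 neighbours in it. The formal charges are gone, and C2 and C7 are now stereocentres.

On geometries from B3LYP-D3(BJ)/def2-SVP throughout: electronic energies in the gas phase, with barriers from the separated molecules. This step's barrier reads 3.2 kcal/mol at B3LYP-D3(BJ)/def2-SVP and 9.0 kcal/mol at B3LYP-D3(BJ)/def2-TZVP, a move by +5.8 kcal/mol. Among the 299 steps of its class computed alike the median move is +5.5 kcal/mol; between +4.3 kcal/mol and +6.6 kcal/mol lie eight of ten: this step lies inside that span. A next step of this class computed alike: its barrier at B3LYP-D3(BJ)/def2-SVP plus the class's median, give or take 1.2 kcal/mol, is what to expect at B3LYP-D3(BJ)/def2-TZVP: it held in eight of ten or more of these steps. This step's own sum, 8.7 kcal/mol, misses its barrier at B3LYP-D3(BJ)/def2-TZVP by 0.3 kcal/mol: within the allowance.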